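`C[C:4](=[C:2](\C)N)/[C:8](C)=[N:1]/N`

The ring of atoms in which the bonds change has four members at the saddle point, N1, C2, C4 and C8, and the step that owns it is drawn as `C[C:4](=[C:2](\C)N)/[C:8](C)=[N:1]/N>>C[C:4]1=[C:8](C)[N:1](N)[C:2]1(C)N`. In this step, as in every member of its class, a carbon-nitrogen bond forms, a carbon-carbon single bond becomes a double bond, a carbon-carbon double bond becomes a single bond and a carbon-nitrogen double bond becomes a single bond; the members are steps that start from one molecule, all from a public data set and recomputed here. The class takes in which changing bonds share an atom and leaves out all else in a structure; in size the members go up to 9 non-hydrogen atoms. Start with the reactant, `C/[C:2](N)=[C:4](C)/[C:8](C)=[N:1]/N`: an open chain with no ring anywhere. Read along the row of reacting atoms: C2 is double-bonded to C4, C4 is single-bonded to C8, and C8 is double-bonded to N1. Substituents as drawn: C2 carries a methyl group and an amino group, C4 and C8 carry one methyl group each, and N1 carries an amino group. Note to self: the C2 end of the chain is an enamine, the N1 end a hydrazone. C2-N1 forms between those two ends. C4-C2 drops to a single bond, C8-C4 rises to a double bond, and C8-N1 drops to a single bond. The product, `C[C:8]1=[C:4](C)[C:2](C)(N)[N:1]1N`, has a four-membered ring of one nitrogen and three carbons. C2 is now a saturated ring carbon bearing its methyl and amino groups, N1 bears its amino group and two ring bonds, and C4 and C8 are the double-bonded pair of the ring. Measured from the minimum at the reactant end of the path, the two barriers share one level, B3LYP-D3(BJ)/def2-SVP in the gas phase, which also gave geometries and harmonic frequencies; in this class one molecule passes through the saddle point. The zero-point energy is the vibrational energy left at absolute zero; the saddle point's share less the starting point's is added to the electronic barrier. This step's barrier: 41.1 kcal/mol in electronic energy, 39.8 kcal/mol with zero-point energy; the correction is -1.3 kcal/mol. 212 steps of the class are counted: their median correction is -1.3 kcal/mol, and four of five run from -2.0 kcal/mol to -0.8 kcal/mol; this step's correction lies inside that range. To estimate a further step of this class, take 1.3 kcal/mol off its electronic barrier and expect to be within 0.7 kcal/mol, as for at least four in five counted steps. For this step the median correction gives 39.8 kcal/mol, the computed barrier 39.8 kcal/mol: a gap of 0.0 kcal/mol, inside the margin.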